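Start with what flanks the reacting atoms in this reaction: `CC(C)[C:4]1=[C:2](C)[CH2:11][CH:7]=[CH:9][CH2:8]1>>CC(C)[c:4]1[c:2](C)[cH:11][cH:7][cH:9][cH:8]1.[H][H]`. The ring methylene carbon C8 bears H8 and is bonded to C4, which carries an isopropyl group; the other ring methylene carbon, C11, bears H11 and is bonded to C2, which carries a methyl group. The step drawn here, read from left to right, is a loss of dihydrogen from a cyclohexa-1,4-diene to an arene. What do you have on the left? You have a six-membered carbon ring with two double bonds. These are C4-C2 and C7-C9, and you find C8 between C4 and C9, and C11 between C2 and C7. Which bonds break? C8-H8 and C11-H11 break. Which bond forms? H8-H11 forms, and it leaves as dihydrogen, `[H][H]`. What is new in the other product, `C[c:2]1[cH:11][cH:7][cH:9][cH:8][c:4]1C(C)C`? C8 and C11 each bear one hydrogen, and the ring is an arene ring. In that ring C8-C4, C8-C9, C2-C11 and C11-C7 gain double-bond character, while C4-C2 and C7-C9 give up theirs in part. On geometries from B3LYP-D3(BJ)/def2-SVP throughout: electronic energies in the gas phase, with barriers from the reactant at its lowest located minimum. This step's barrier is 44.8 kcal/mol at B3LYP-D3(BJ)/def2-SVP and 45.2 kcal/mol at B3LYP-D3(BJ)/def2-TZVP: it moves by +0.4 kcal/mol. In its class, 100 steps computed alike, the same change comes to +0.4 kcal/mol in the median and to between +0.2 kcal/mol and +0.6 kcal/mol in eight of ten: this step lies inside that span. The barrier at B3LYP-D3(BJ)/def2-TZVP of a next step computed alike is estimated by its barrier at B3LYP-D3(BJ)/def2-SVP with the class's median added, give or take 0.2 kcal/mol: eight of ten or more of the counted steps lay inside. This step's own barriers, 44.8 kcal/mol at B3LYP-D3(BJ)/def2-SVP and 45.2 kcal/mol at B3LYP-D3(BJ)/def2-TZVP, differ by 0.4 kcal/mol; once the median is added the distance is 0.0 kcal/mol (the sum: 45.2 kcal/mol): within the allowance. The 100 steps counted include this step.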